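The question is how high the barrier is on each of the two ways in which `Cl[C:8]#[N+:3][N-:2]c1ccccc1` and `C#CCO` can join to a five-membered ring, and what sets the two transition states apart.

Two bonds have to be made on either way, and nothing has to be broken outright: C8 and N2 of the chlorine-bearing molecule each bond to one carbon of the triple bond of the alcohol. With labels, the two molecules read `Cl[C:8]#[N+:3][N-:2]c1ccccc1` and `OC[C:6]#[CH:4]`. C8 carries the chlorine, N2 carries the phenyl group, and N3 stands between them. C6 carries the hydroxymethyl group, and C4 carries a hydrogen. C8-N3 and C6-C4 are triple as drawn in the starting molecules and are ring bonds in the products.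

The fork lies in which carbon goes where. On the substituted carbon at carbon path, `Cl[C:8]#[N+:3][N-:2]c1ccccc1.OC[C:6]#[CH:4]>>OC[c:6]1[c:8](Cl)[n:3][n:2](-c2ccccc2)[cH:4]1`, C8-C6 and N2-C4 form, and the ring of `OC[c:6]1[cH:4][n:2](-c2ccccc2)[n:3][c:8]1Cl` runs C8, N3, N2, C4, C6. On the substituted carbon at nitrogen path, `Cl[C:8]#[N+:3][N-:2]c1ccccc1.OC[C:6]#[CH:4]>>OC[c:6]1[n:2](-c2ccccc2)[n:3][c:8](Cl)[cH:4]1`, C8-C4 and N2-C6 form, and the ring of `OC[c:6]1[cH:4][c:8](Cl)[n:3][n:2]1-c1ccccc1` runs C8, N3, N2, C6, C4. The chlorine stays on C8 and the phenyl group stays on N2 on both paths. How far have the new bonds come at each transition state, how high is each barrier, and where do the two transition states differ in charge?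

Throughout, by bond order is meant the Wiberg bond order in the IAO basis, by charge the IAO charge, at B3LYP-D3(BJ)/def2-SVP. The reacting atoms form a ring of five atoms at both saddle points. Take the pairing of C8 with C6 and N2 with C4: the optimised structure has lengths of 2.38 Å for C8-C6 and 2.48 Å for N2-C4 at the transition state of the substituted carbon at carbon path. As for the progress of this pair, C8-C6 and N2-C4 are about equally far along at the transition state of the substituted carbon at carbon path. The other pairing joins C8 to C4 and N2 to C6, and its optimised structure has lengths of 2.28 Å for C8-C4 and 2.73 Å for N2-C6 at the transition state of the substituted carbon at nitrogen path. On the position of the saddle points along the paths, the transition state is early in both paths.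

With both structures in hand, the energies come next: the setting, unless another is named: electronic energy, ωB97M-V/def2-TZVP//B3LYP-D3(BJ)/def2-SVP, the gas phase, with a barrier measured from the separated molecules. For the two barriers, going from the substituted carbon at nitrogen path to the substituted carbon at carbon path raises the barrier in electronic energy above the separated molecules at ωB97M-V/def2-TZVP//B3LYP-D3(BJ)/def2-SVP in the gas phase by 3.3 kcal/mol, from 1.0 kcal/mol to 4.3 kcal/mol. On the fork itself, the substituted carbon at nitrogen path is favoured over the substituted carbon at carbon path, of the paths computed. The two products come next: the reaction energy in electronic energy between the separate, relaxed molecules of the two sides at ωB97M-V/def2-TZVP//B3LYP-D3(BJ)/def2-SVP in the gas phase on the substituted carbon at nitrogen path, -118.6 kcal/mol, and that on the substituted carbon at carbon path, -117.7 kcal/mol, are about the same. A second reading of the same two saddle points comes from the level used for the geometries: the barrier in electronic energy above the separated molecules at B3LYP-D3(BJ)/def2-SVP in the gas phase on the substituted carbon at carbon path, 0.4 kcal/mol, is higher than that on the substituted carbon at nitrogen path, -6.6 kcal/mol.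

What differs at the two saddle points, atom by atom? Start with the atom that carries the phenyl group: the charge on N2 at the transition state of the substituted carbon at nitrogen path, -0.19 e, is more negative than that at the transition state of the substituted carbon at carbon path, -0.16 e. Then comes the atom that carries the chlorine: the charge on C8 at the transition state of the substituted carbon at nitrogen path, -0.03 e, is more positive than that at the transition state of the substituted carbon at carbon path, -0.07 e. Does the charge on C8 at the transition state go along with the barrier in this pair?

In this pair the lower barrier in electronic energy above the separated molecules at ωB97M-V/def2-TZVP//B3LYP-D3(BJ)/def2-SVP in the gas phase goes with the less negative charge on C8 at the transition state.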